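`C[NH:5][C:7](=[O:4])[CH2:8][CH:6]=O`

The amide nitrogen N5 carries a methyl group and one hydrogen and sits on the carbonyl carbon C7, which also bears O4; next to C7 stands the methylene carbon C8, and beyond it the aldehyde carbon C6, with its own oxygen and one hydrogen: `C[NH:5][C:7](=[O:4])[CH2:8][CH:6]=O>>[O:4]=[C:7]=[CH2:8].C[NH:5][CH:6]=O`. The class of this step gathers steps that start from one molecule, drawn from two public data sets and recomputed alike, in each of which, as here, a carbon-nitrogen bond forms, a carbon-carbon bond breaks, a carbon-nitrogen bond breaks and a carbon-carbon single bond becomes a double bond. The class takes in which changing bonds share an atom and leaves out all else in a structure; in size the members go up to 10 non-hydrogen atoms. The reactant is one open chain of three carbons, with an amide at one end, an aldehyde at the other, and C8 as the one carbon between the two carbonyl groups. The drawing shows no formal charge on any atom. N5 and C6 stand three bonds apart along the chain, through C7 and C8. In the same step, N5-C6 forms, C8-C6 breaks, N5-C7 breaks, and C8-C7 rises to a double bond. At the saddle point, N5, C6, C8 and C7 form a ring of four atoms, and O4 lies outside it. One molecule gives two: C7 and C8 end up in ketene, with C7 doubly bonded to both C8 and O4, and C6 ends up in methylformamide, where it now bears N5 in place of C8. Both barriers are electronic energies in the gas phase, counted from the minimum at the reactant end of the path, on geometries from B3LYP-D3(BJ)/def2-SVP. Between M06-2X/def2-TZVP and ωB97M-V/def2-TZVP this step's barrier moves by +1.1 kcal/mol: from 56.4 kcal/mol to 57.5 kcal/mol. That move has a median of +0.1 kcal/mol in its class (419 steps computed alike) and runs from -1.2 kcal/mol to +1.2 kcal/mol in eight of ten: this step lies inside that span. The class's median move is small, +0.1 kcal/mol, so it is the allowance that counts; for a next step computed alike expect the barrier at ωB97M-V/def2-TZVP within 1.3 kcal/mol of its barrier at M06-2X/def2-TZVP plus the class's median: of the steps counted, eight of ten or more bear that out. If nothing is added, this step's barrier at M06-2X/def2-TZVP is 1.1 kcal/mol off the one at ωB97M-V/def2-TZVP; the sum with the median, 56.5 kcal/mol, is 1.0 kcal/mol off, within the allowance. This step is one of the 419 steps counted.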